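Student: Which bond has moved furthest at the transition state of this step?

Tutor: Let us start from the drawing and read it slowly: `CCOC(=O)C[C:3]#[CH:5].C1CO[BH:7]O1>>CCOC(=O)C/[CH:3]=[CH:5]/[B:7]1OCCO1`. The step drawn here, read from left to right, is a hydroboration of an alkyne by a free monomeric borane, boron and hydrogen adding to one side over four centres. Partner A is `[CH:5]#[C:3]CC(=O)OCC`, which bears C3 and C5, and partner B is `[BH:7]1OCCO1`, which bears B7 and H7.

Look at what each partner brings. In partner A, C3 and C5 share a triple bond. C5 is the terminal carbon and carries one hydrogen, while C3 carries a methylene group that leads on to the ethyl ester. Partner B is a five-membered ring of boron, two oxygens and two carbons. B7 holds both ring oxygens and H7.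

Now compare the right side of the arrow. C5-B7 forms, C3-H7 forms and B7-H7 breaks, and the triple bond is drawn as a double bond in the product. H7 has to travel from boron to carbon. What do these three bonds look like at the saddle point, and which has changed by the greatest share? The charges are IAO charges and the bond orders are of Wiberg's kind, in the IAO basis, at B3LYP-D3(BJ)/def2-SVP. The optimised structure has lengths of 1.74 Å for C5-B7 and 1.70 Å for C3-H7 and 1.27 Å for B7-H7 at the transition state. Turning to the share of each change, C5-B7 stands at 55% of its change in bond order, and C3-H7 stands at 18% of its change in bond order. For the breaking bond, B7-H7 stands at 31% of its change in bond order. That answers your question: at the transition state, C5-B7 is further along than C3-H7, and C5-B7 is further along than B7-H7 at the transition state. Where does this point lie on the path? In the calculation, the saddle point is early, and the path has a single stage.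

Which partner gives up electrons on the way there? Here partner A has given up 0.23 e of charge at the transition state, and partner B has taken up 0.23 e of charge at the transition state.

Next come the energies. Here the level is ωB97M-V/def2-TZVP//B3LYP-D3(BJ)/def2-SVP in the gas phase, energies are told in electronic energy and a barrier is measured from the separated molecules, save where something else is named. What does it cost to bend each partner into shape? The electronic distortion energy of partner B at B3LYP-D3(BJ)/def2-SVP in the gas phase, 29.0 kcal/mol, is larger than that of partner A, 10.6 kcal/mol. Once bent, the two partners meet with an electronic interaction energy of -10.1 kcal/mol between the two distorted partners at the transition state at B3LYP-D3(BJ)/def2-SVP in the gas phase. How high is the climb from the separated molecules? The calculation arrives at a barrier of 32.3 kcal/mol above the separated molecules, in electronic energy at ωB97M-V/def2-TZVP//B3LYP-D3(BJ)/def2-SVP in the gas phase. And where does the step end? The computed path closes with a reaction energy that comes to -51.0 kcal/mol between the separate, relaxed molecules of the two sides, in electronic energy at ωB97M-V/def2-TZVP//B3LYP-D3(BJ)/def2-SVP in the gas phase.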